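Student: When somebody quotes "the barrier" for this cycloaddition, which number do they mean?

Tutor: Let us start from what is drawn. The diene `[CH2:2]=[CH:5][C:1](=[CH2:7])F` carries a fluorine on C1, an inner carbon, and its two ends, C2 and C7, are plain methylene groups. In the partner `N#C/[CH:9]=[CH:4]\C#N` each of the alkene carbons C9 and C4 bears one cyano group, and the two cyano groups stand on the same side of the double bond. Two bonds form, C2-C9 and C7-C4. C5-C1 rises to a double bond, while C2-C5, C1-C7 and C9-C4 each drop to a single bond. The product is `N#C[C@@H]1CC=C(F)C[C@@H]1C#N`, a cyclohexene that keeps its fluorine on the remaining double bond. At the saddle point the reacting atoms form a ring of six atoms, and the path treated is the exo one.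

Before any number, here is what a forecaster working from the structures alone made of it. The forecaster reasoned that two cyano groups should make the alkene an excellent partner for an ordinary diene. It thought that fluorine pulls and gives back at once, so the diene should behave roughly like the parent one. The forecaster expected a slight penalty for the exo shape. The forecaster argued that trading two pi bonds for two sigma bonds should release much energy.

Now we need an energy, and with it a convention: what follows is electronic energy at ωB97M-V/def2-TZVP on geometries from B3LYP-D3(BJ)/def2-SVP in the gas phase wherever nothing else is named, with each barrier counted from the separated molecules. For the height of this saddle point the calculation gives an 18.9 kcal/mol barrier in electronic energy above the separated molecules at ωB97M-V/def2-TZVP//B3LYP-D3(BJ)/def2-SVP in the gas phase. On that height, the blind forecast of 15.0 kcal/mol for the barrier in electronic energy above the separated molecules at ωB97M-V/def2-TZVP//B3LYP-D3(BJ)/def2-SVP in the gas phase came out 3.9 kcal/mol too low. The other side of the step is a -48.1 kcal/mol reaction energy in electronic energy between the separate, relaxed molecules of the two sides at ωB97M-V/def2-TZVP//B3LYP-D3(BJ)/def2-SVP in the gas phase. The blind forecast of -36.0 kcal/mol for the reaction energy in electronic energy between the separate, relaxed molecules of the two sides at ωB97M-V/def2-TZVP//B3LYP-D3(BJ)/def2-SVP in the gas phase came out 12.1 kcal/mol too high.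

The same saddle point then answers to other numbers. Keeping the geometries and changing the level alone, with the saddle point and the minima on both sides kept as optimised at B3LYP-D3(BJ)/def2-SVP, the barrier in electronic energy above the separated molecules in the gas phase comes to 13.2 kcal/mol at B3LYP-D3(BJ)/def2-SVP, 15.8 kcal/mol at B3LYP-D3(BJ)/def2-TZVP, 15.0 kcal/mol at M06-2X/6-31G(d), 18.0 kcal/mol at ωB97X-D/6-311+G(d,p) and 18.9 kcal/mol at ωB97M-V/def2-TZVP. Set against the geometry's own level, in electronic energy in the gas phase, the change from B3LYP-D3(BJ)/def2-SVP to B3LYP-D3(BJ)/def2-TZVP//B3LYP-D3(BJ)/def2-SVP raises the barrier, counted from the separated molecules, by 2.6 kcal/mol. Likewise, in electronic energy in the gas phase, the change from B3LYP-D3(BJ)/def2-SVP to M06-2X/6-31G(d)//B3LYP-D3(BJ)/def2-SVP raises the barrier, counted from the separated molecules, by 1.7 kcal/mol. And in electronic energy in the gas phase, the change from B3LYP-D3(BJ)/def2-SVP to ωB97X-D/6-311+G(d,p)//B3LYP-D3(BJ)/def2-SVP raises the barrier, counted from the separated molecules, by 4.8 kcal/mol.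

The medium comes at the end. For acetonitrile, going from the gas phase to a conductor-like polarizable continuum model of acetonitrile at B3LYP-D3(BJ)/def2-SVP, in electronic energy, lowers the barrier, counted from the separated molecules, by 1.6 kcal/mol. In the second model of that solvent, going from the gas phase to the SMD (solvation model based on density) continuum model of acetonitrile at B3LYP-D3(BJ)/def2-SVP, in electronic energy, lowers the barrier, counted from the separated molecules, by 2.1 kcal/mol. For toluene, going from the gas phase to a conductor-like polarizable continuum model of toluene at B3LYP-D3(BJ)/def2-SVP, in electronic energy, moves the barrier, counted from the separated molecules, by 0.9 kcal/mol, which counts as about the same. Finally, going from the gas phase to the SMD (solvation model based on density) continuum model of toluene at B3LYP-D3(BJ)/def2-SVP, in electronic energy, moves the barrier, counted from the separated molecules, by 0.5 kcal/mol, which counts as about the same.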